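`C1CC([CH2:6]/[CH:4]=[CH:9]\[CH:11]=[CH:1]/[CH:3]=[CH2:10])C1`

A: One group changes between the two reactions, the group on C6: cyclobutyl in one member, tert-butoxy in the other. The cyclobutyl member runs as `C1CC([CH2:6]/[CH:4]=[CH:9]\[CH:11]=[CH:1]/[CH:3]=[CH2:10])C1>>C1CC(/[CH:6]=[CH:4]/[CH:9]=[CH:11]\[CH:1]=[CH:3]/[CH3:10])C1`. The tert-butoxy member starts from `CC(C)(C)O[CH2:6]/[CH:4]=[CH:9]\[CH:11]=[CH:1]/[CH:3]=[CH2:10]` and ends as `CC(C)(C)O/[CH:6]=[CH:4]/[CH:9]=[CH:11]\[CH:1]=[CH:3]/[CH3:10]`.

B: What is C6 bonded to in each reactant?

A: In the cyclobutyl member, C6 is bonded to a carbon of a ring of four carbons. In the tert-butoxy member, C6 is bonded to an oxygen, and that oxygen to a carbon bearing three methyl groups. The chain from C6 to C10 is drawn alike in both.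

B: And where does that put the group relative to the reacting atoms?

A: Directly on one of them. H6 moves from C6 to C10, the methylene end of the chain: H6-C6 breaks and H6-C10 forms. C6 keeps one hydrogen, and C10 ends with three. Along the chain the double bonds shift: C6-C4 rises to a double bond, C4-C9 drops to a single bond, C9-C11 rises to a double bond, C11-C1 drops to a single bond, C1-C3 rises to a double bond, and C3-C10 drops to a single bond.

B: So the questions are plain. How high is the barrier in each member? What happens at C6 at the transition state? Where does each reaction end?

A: The barriers come first, with one convention for the energies: unless something else is named, an energy here is an electronic energy at ωB97M-V/def2-TZVP on geometries from B3LYP-D3(BJ)/def2-SVP in the gas phase, and a barrier is counted from the reactant at its lowest located minimum. In the calculation, from the cyclobutyl member to the tert-butoxy member the barrier in electronic energy above the reactant at its lowest located minimum at ωB97M-V/def2-TZVP//B3LYP-D3(BJ)/def2-SVP in the gas phase goes down by 3.3 kcal/mol, from 26.9 kcal/mol to 23.6 kcal/mol.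

B: Now the transition states, and a convention for them too: bond orders are Wiberg bond orders in the IAO basis and charges are IAO charges, at B3LYP-D3(BJ)/def2-SVP. The group stands on C6. The next bond to ask about is H6-C6, then H6-C10. How far has each come?

A: At the transition state of the cyclobutyl member, H6-C6 and H6-C10 are about equally far along. For the second member, at the transition state of the tert-butoxy member, H6-C6 and H6-C10 are about equally far along. As for the place along the path, the transition state is central in both members.

B: And with the two members side by side?

A: Set next to each other, the two members are about the same in the share of its change in bond order that H6-C10 has made, the share of its change in bond order that H6-C6 has made, the charge on H6 and the charge on C10, all at the transition state.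

B: That leaves the atom carrying the group. What charge sits on C6?

A: The calculation finds that the charge on C6 at the transition state of the tert-butoxy member, 0.02 e, is more positive than that at the transition state of the cyclobutyl member, -0.18 e.

B: Where does each reaction end?

A: As computed, the reaction energy in electronic energy between the separate, relaxed molecules of the two sides at ωB97M-V/def2-TZVP//B3LYP-D3(BJ)/def2-SVP in the gas phase for the tert-butoxy member, -7.8 kcal/mol, is lower than that for the cyclobutyl member, -2.7 kcal/mol.

B: And the barriers at the level of the geometries?

A: On that footing, the calculation says that the barrier in electronic energy above the reactant at its lowest located minimum at B3LYP-D3(BJ)/def2-SVP in the gas phase for the cyclobutyl member, 20.7 kcal/mol, is higher than that for the tert-butoxy member, 16.8 kcal/mol.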